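The one bond that has to be broken in `CCC[C:6]1=[CH:7][C:9](C)(C)[S:1][CH:4]=[CH:2]1>>CCC/[C:6]([CH:7]=[C:9](C)C)=[CH:2]/[CH:4]=[S:1]` is S1-C9, and no bond has to be made. As drawn, from left to right, this step is a six-electron ring opening of a 2H-thiopyran, in which the bond from sulfur to the saturated ring carbon breaks, to an open-chain thiocarbonyl compound with a cis middle double bond. The ring of the reactant has six atoms, running S1, C4, C2, C6, C7, C9 and back to S1. Sulfur carries no substituent and is bound to C4 and C9. C9 is the saturated ring carbon, and it bears two methyl groups besides its bonds to S1 and C7. C6 bears a propyl group and no hydrogen, while C7, C2 and C4 each bear one hydrogen. The two ring double bonds are drawn between C2 and C4 and between C6 and C7, and a single bond joins C2 to C6. In the open chain, sulfur is terminal and bound to C4 alone: S1-C4 rises to a double bond. C9 becomes the dimethyl-substituted end of the other branch: C9-C7 rises to a double bond. C6-C2 rises to a double bond. C7-C6 drops to a single bond. C2-C4 drops to a single bond. On geometries from B3LYP-D3(BJ)/def2-SVP throughout: electronic energies in the gas phase, with barriers from the reactant at its lowest located minimum. Between B3LYP-D3(BJ)/def2-SVP and ωB97M-V/def2-TZVP this step's barrier moves by +8.0 kcal/mol: from 23.2 kcal/mol to 31.2 kcal/mol. For that change the class's median is +8.0 kcal/mol over 290 steps computed alike; eight of ten lie between +7.2 kcal/mol and +8.5 kcal/mol; this step lies inside that span. For a next step of this class computed alike, add the class's median to its barrier at B3LYP-D3(BJ)/def2-SVP and allow 0.8 kcal/mol either way for the barrier at ωB97M-V/def2-TZVP: eight of ten or more of the steps counted came within the allowance. The bare distance between this step's two barriers is 8.0 kcal/mol; once the median is added the distance is 0.0 kcal/mol (the sum: 31.2 kcal/mol): within the allowance. This step is one of the 290 steps counted.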